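Question: for the ring closure `C[c:9]1[nH][n:1][c:2](N)[c:8]1O>>C[C@:9]12N[N:1]1[C:2](N)=[C:8]2O`, how high is the barrier at each of the levels applied to it, and by how much does the number move when the level changes?

At the saddle point the reacting atoms C9, C8, C2 and N1 form a ring, and the bond that closes it is C9-N1, which also closes a ring of three atoms through the spectator NH nitrogen. The reactant `C[c:9]1[nH][n:1][c:2](N)[c:8]1O` is a five-membered ring holding two neighbouring nitrogen atoms; C9 carries the methyl group, C8 the hydroxyl group, C2 the amino group, and N1 is the ring nitrogen that bears no hydrogen. In the reactant, C9 and N1 are both bonded to the nitrogen that bears the hydrogen, and they have no bond to each other. In the product `C[C@:9]12N[N:1]1[C:2](N)=[C:8]2O` the new bond C9-N1 forms across the ring, so C9 and N1 become the shared edge of two fused rings. As drawn in the product, C8-C9 drops to a single bond, C8-C2 rises to a double bond, and C2-N1 drops to a single bond.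

The saddle point and the minima on both sides of it were optimised at B3LYP-D3(BJ)/def2-SVP; every other level is a single point on those structures. Two things are open. How high is the climb to the saddle point at each level? How does that height respond when the level is exchanged?

A convention for the energies comes in at this point: unless something else is named, an energy here is an electronic energy at B3LYP-D3(BJ)/def2-SVP in the gas phase, and a barrier is counted from the minimum at the reactant end of the path.

For the climb itself, the barrier in electronic energy above the minimum at the reactant end of the path in the gas phase, always with the saddle point and the minima on both sides as optimised at B3LYP-D3(BJ)/def2-SVP, comes to 103.0 kcal/mol at B3LYP-D3(BJ)/def2-SVP, 102.5 kcal/mol at B3LYP/def2-SVP and 100.8 kcal/mol at M06-2X/def2-TZVP.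

The reaction energies are a separate matter. The geometry's own level yields a reaction energy in electronic energy between the minima at the two ends of the path at B3LYP-D3(BJ)/def2-SVP in the gas phase that comes to 80.4 kcal/mol. The second level returns a reaction energy in electronic energy between the minima at the two ends of the path at B3LYP/def2-SVP//B3LYP-D3(BJ)/def2-SVP in the gas phase that comes to 79.7 kcal/mol. From the third level comes a reaction energy in electronic energy between the minima at the two ends of the path at M06-2X/def2-TZVP//B3LYP-D3(BJ)/def2-SVP in the gas phase that comes to 73.8 kcal/mol.

Now the shifts of the barrier against the geometry's own level, in the same order. In electronic energy in the gas phase, the change from B3LYP-D3(BJ)/def2-SVP to B3LYP/def2-SVP//B3LYP-D3(BJ)/def2-SVP moves the barrier, counted from the minimum at the reactant end of the path, by 0.5 kcal/mol, which counts as about the same. In electronic energy in the gas phase, the change from B3LYP-D3(BJ)/def2-SVP to M06-2X/def2-TZVP//B3LYP-D3(BJ)/def2-SVP lowers the barrier, counted from the minimum at the reactant end of the path, by 2.2 kcal/mol.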